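The forecaster could see the two drawn structures, the list of changing bonds, the level and the medium; it saw no length, no bond order and no energy of the calculation. The reactant is `N=[C:2]=[N:1][CH:8](O)[CH:9]=O` and the product is `[H]/N=[C:2](\[N:1]=[CH:8]/O)[CH:9]=O`. In the reactant N1 is bonded to C2 and to C8, and C8 bears a hydroxyl group and the formyl carbon C9. Between reactant and product C8-C9 breaks and C2-C9 forms. C2, N1, C8 and C9 therefore make up a ring of four atoms at the transition state, and the formyl group changes its place from one neighbour of N1 to the other.

The forecaster reasoned that the groups would pull in opposite directions. It thought that the hydroxyl oxygen and N1 would both support the positive character arising on C8, so that C8 should give up the formyl group willingly. The forecaster argued that C9 would have to carry additional electron density while held between the two carbons, and that an acyl carbon should tolerate this poorly. In the forecaster's view the central carbon of the cumulated unit would be an electrophile and thus an ill-suited partner for such a formyl group, a mistaken inference, since an electrophile is well matched in polarity to a group carrying additional electron density. It reasoned that the four-membered arrangement would allow only poor overlap, since C9 would have to reach over N1. The forecaster concluded that a shift of this kind should be costly despite the help of the hydroxyl group. For the geometry, the forecaster pictured two stretched partial bonds of like extent, and it expected the forming one to be slightly the longer of the two. The forecaster inferred that the transition state should be central.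

The saddle point and the energies are the RGD1 data set's: electronic energies at B3LYP-D3/TZVP in the gas phase, each side as the set optimised it. The set assigned the saddle point to this reaction with a trained classifier and reports no path followed from it at a DFT level. Bond orders (Wiberg, IAO basis) and IAO charges are ours, at B3LYP-D3(BJ)/def2-SVP on the set's geometries.

The geometry of the four-membered ring comes next. The calculation gives lengths of 2.01 Å for C2-C9 and 2.05 Å for C8-C9 at the transition state. The bond orders belonging to these two contacts are a C2-C9 bond order of 0.35 and a C8-C9 bond order of 0.38. The two bonds of N1 inside the ring show a C8-N1 bond order of 1.26 and a C2-N1 bond order of 1.40. On how far the forming and breaking bonds have changed: the two forming and breaking bonds have made 49% of their change in bond order on average. The three carbons of the ring carry a charge of 0.22 e on C9, a charge of 0.09 e on C8 and a charge of 0.21 e on C2.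

With the geometry in hand, the question is how high the saddle point stands. The calculation gives a 74.6 kcal/mol barrier above the reactant. For the balance between the two sides it gives a reaction energy of -2.3 kcal/mol. The way back meets a 76.9 kcal/mol reverse barrier above the product.

The verdicts are taken item by item. On the forming bond: the blind forecast of 2.10 Å for C2-C9 at the transition state is 0.09 Å longer than the calculated value and counts as a hit. On the breaking bond: the forecast of 2.02 Å for C8-C9 is 0.03 Å shorter than the calculated value and counts as a hit. On the position of the transition state: the blind forecast that the transition state would be central holds: the transition state is central. On the height of the saddle point: the blind forecast of 40.0 kcal/mol for the barrier lies 34.6 kcal/mol under the calculated value.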